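In the reactant `CCOC(=O)[C:1]1=[C:2](C(=O)OC)[C:3](=[O:7])[C:4](=[O:5])[O:9]1`, an ethyl ester group sits on C1 and a methyl ester group on C2, the two carbons of the ring's double bond. C1 also carries the ring oxygen O9, and C2 is bonded to the ketone carbon C3, which bears O7. Next to C3 stands the carbonyl carbon C4, which bears O5 and closes the ring through O9. The step as drawn is `CCOC(=O)[C:1]1=[C:2](C(=O)OC)[C:3](=[O:7])[C:4](=[O:5])[O:9]1>>CCOC(=O)[C:1]([C:2](C(=O)OC)=[C:3]=[O:7])=[O:9].[C-:4]#[O+:5]`.

As drawn, from left to right, this step is a loss of carbon monoxide from a furan-2,3-dione to an alpha-oxoketene.

Two products stand on the right. The organic product `CCOC(=O)[C:1]([C:2](C(=O)OC)=[C:3]=[O:7])=[O:9]` is an open chain. In it, C1 is a ketone carbon, double-bonded to O9 and flanked by the ethyl ester group and C2. C2 bears the methyl ester group and is double-bonded to C3, and C3 carries O7; these three atoms are the ketene unit. The other product, `[C-:4]#[O+:5]`, is carbon monoxide, made of C4 and O5 alone and drawn with a formal negative charge on C4 and a formal positive charge on O5.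

Two bonds break: O9-C4, which opens the ring, and C4-C3, which frees C4 from the rest of the skeleton. No pair of atoms that is apart in the reactant is bonded on the product side; the change in the remaining bonds lies in their order. O9-C1 rises to a double bond, and C3-C2 rises to a double bond. C2-C1 drops to a single bond. C4-O5 rises to a triple bond.

Each reaction energy is taken between the separate, relaxed molecules of the two sides; one set of geometries, optimised at B3LYP-D3(BJ)/def2-SVP, serves both levels; electronic energies in the gas phase are used throughout. At B3LYP-D3(BJ)/def2-SVP this step's reaction energy is 14.4 kcal/mol; at ωB97M-V/def2-TZVP it is 7.4 kcal/mol; that is a shift of -7.0 kcal/mol. Within the class, over 350 counted steps, the same change of level shifts the reaction energy by -8.0 kcal/mol in the median, by -8.7 kcal/mol to -6.3 kcal/mol in eight of ten; among those counted, this step lies inside that span. For a further step of this class, the class's rule gives that step's reaction energy at ωB97M-V/def2-TZVP as the one at B3LYP-D3(BJ)/def2-SVP less 8.0 kcal/mol, usually to within 1.7 kcal/mol, as far as that span reaches from the median; what the margin covers is the shift's spread among the counted steps, not the error of either level. Applied to this step, the rule turns 14.4 kcal/mol into 6.4 kcal/mol (less 8.0 kcal/mol); the calculation at ωB97M-V/def2-TZVP has 7.4 kcal/mol, a gap of 1.0 kcal/mol, inside the margin.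

How often such an estimate holds was counted on some computed cases of the class; for further cases it may hold less often.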